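`C[N+:3](C)(C)[N-:7][C:6](=[O:4])[c:2]1cccnc1`

Note to self, structures first. N3 carries three methyl groups, a formal plus charge and a bond to N7. N7, right next to it, has a formal minus charge and one further partner, the carbonyl carbon C6. C6 bears O4 and the ring carbon C2. Drawn out: `C[N+:3](C)(C)[N-:7][C:6](=[O:4])[c:2]1cccnc1>>C[N:3](C)C.c1cnc[c:2]([N:7]=[C:6]=[O:4])c1`. The step drawn here, read from left to right, is a Curtius-type rearrangement of an N-acyl aminimide, the carbon group passing from the acyl carbon to nitrogen as the tertiary amine leaves.

The left side is one molecule, `C[N+:3](C)(C)[N-:7][C:6](=[O:4])[c:2]1cccnc1`, neutral overall. Its ring is a six-membered pyridine ring. C2 is the ring atom that holds the acyl group, and one ring carbon lies between C2 and the ring nitrogen. The right side is two molecules. One is trimethylamine, `C[N:3](C)C`, in which N3 is neutral and keeps its three methyl groups. The other is the pyridyl isocyanate `[O:4]=[C:6]=[N:7][c:2]1cccnc1`, with the chain of N7, C6 and O4 standing on C2. Both product molecules are free of formal charges. On the product side C2-N7 is new. C2-C6 and N7-N3 are gone. C6-N7 rises to a double bond, and C6 is left with N7 and O4 as its two partners.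

The two levels differ in how the energy is computed, not in the structures: the geometries are those of B3LYP-D3(BJ)/def2-SVP; all energies are electronic energies in the gas phase; reaction energies are differences between the separate, relaxed molecules of the two sides. From M06-2X/def2-TZVP to ωB97M-V/def2-TZVP this step's reaction energy goes from -15.1 kcal/mol to -13.9 kcal/mol; the shift is +1.2 kcal/mol. Among the 33 steps counted for this class, the median shift is +1.1 kcal/mol and eight of ten fall between +0.7 kcal/mol and +1.3 kcal/mol; this step is among those counted and lies inside that span. With a further step of this class in hand, the estimate of the reaction energy at ωB97M-V/def2-TZVP is the value at M06-2X/def2-TZVP plus 1.1 kcal/mol, give or take 0.4 kcal/mol, as far as that span reaches from the median; such a margin covers the move from one level to the other and says nothing of the error left at the second. For this step the rule yields -15.1 kcal/mol plus 1.1 kcal/mol, that is -14.0 kcal/mol; the value computed at ωB97M-V/def2-TZVP is -13.9 kcal/mol, 0.1 kcal/mol away, inside the margin; if the 1.1 kcal/mol is left out, the gap comes to 1.2 kcal/mol.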